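I start with what is drawn. One molecule is `C/[N:6]=[N:8]/O`. N6 carries a methyl group and N8 carries a hydroxyl group, and a double bond joins the two nitrogens. The other molecule is `N[CH:1]=[O:9]`. C1 carries an amino group and one hydrogen, and it is doubly bonded to O9.

Now the product, `C[N:6]1[N:8](O)[O:9][CH:1]1N`. It is a ring of four atoms: two nitrogens, one oxygen, one carbon. I compare the two sides bond by bond. N6-C1 forms. N8-O9 forms. That makes two new bonds. C1-O9 drops to a single bond. N8-N6 drops to a single bond. The methyl, hydroxyl and amino groups stay where they were.

At the saddle point the reacting atoms form a ring of four atoms: C1, N6, N8 and O9. I take that as settled and move on.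

What do I want to know? How high is the barrier? And how much does that number move when the level changes while the geometries stay as they are?

I fix the convention before any energy: energies are given in electronic energy at B3LYP-D3(BJ)/def2-SVP in the gas phase, unless something else is named, and a barrier is counted from the separated molecules.

I begin with the dispersion term, which is what separates the two levels sharing the small basis set. Here the calculation says that at B3LYP-D3(BJ)/def2-SVP, in electronic energy, the D3(BJ) dispersion term lowers the barrier, counted from the separated molecules, by 4.2 kcal/mol.

Next I leave the geometry's own level for the two others. For the first of them, set against B3LYP-D3(BJ)/def2-SVP, M06-2X/def2-TZVP//B3LYP-D3(BJ)/def2-SVP raises the barrier, counted from the separated molecules, by 6.6 kcal/mol, both in electronic energy in the gas phase.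

For the second, set against B3LYP-D3(BJ)/def2-SVP, ωB97M-V/def2-TZVP//B3LYP-D3(BJ)/def2-SVP raises the barrier, counted from the separated molecules, by 4.2 kcal/mol, both in electronic energy in the gas phase.

Those are the shifts. What remains is the height of the barrier itself at each of the four levels, one after another. The single points give me that: on the geometries optimised at B3LYP-D3(BJ)/def2-SVP, the saddle point's and those of the minima on both sides, the barrier in electronic energy above the separated molecules in the gas phase comes to 71.8 kcal/mol at B3LYP-D3(BJ)/def2-SVP, 76.0 kcal/mol at B3LYP/def2-SVP, 78.4 kcal/mol at M06-2X/def2-TZVP and 75.9 kcal/mol at ωB97M-V/def2-TZVP.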